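A: `[H]/N=[C:3](/N)[NH:11][N:7]=[C:4](C)C>>[H]/N=[C:3](/N)[N+:7](=[C:4](C)C)[NH-:11]` is the first reaction and `NC(=O)[C@@H:1]1[NH:10][CH2:2]1>>NC([O-])=[C:1]=[NH+:10][CH3:2]` is the second reaction. Start with what goes into the first reaction, `[H]/N=[C:3](/N)[NH:11][N:7]=[C:4](C)C`. It is an open chain. C3 carries three nitrogen atoms: an imine nitrogen with one hydrogen, joined by a double bond, an amino group, and N11.
B: Follow the chain on from N11.
A: N11 bears one hydrogen and is joined by a single bond to N7. N7 is joined by a double bond to C4, and C4 bears two methyl groups. N7 has two neighbours at the start and carries no hydrogen.
B: Name the bonds at C3 that change.
A: N11-C3 breaks and C3-N7 forms. C3, with its imine nitrogen and its amino group, moves from one nitrogen of the nitrogen-nitrogen bond to the neighbouring one. The nitrogen-nitrogen bond itself is drawn single on both sides of the arrow.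
B: Describe N7 and N11 in the product.
A: In `[H]/N=[C:3](/N)[N+:7](=[C:4](C)C)[NH-:11]` N7 has three neighbours, C3, C4 and N11, keeps its drawn double bond to C4, and bears a positive formal charge. N11 now ends a branch: it holds its one hydrogen, has N7 for its sole heavy neighbour, and bears a negative formal charge. The two methyl groups, the amino group and the imine nitrogen are drawn alike on both sides.
B: What does moving C3 from N11 to N7 cost in the calculation?
A: Each barrier is counted from the minimum at the reactant end of the path; all stand at ωB97M-V/def2-TZVP on geometries from B3LYP-D3(BJ)/def2-SVP in the gas phase. Zero-point and thermal terms come from a frequency calculation at B3LYP-D3(BJ)/def2-SVP, at 298.15 K. From electronic energy to free energy, the first reaction's barrier in kcal/mol reads 67.5 (electronic energy), 65.1 (zero-point energy added), 65.1 (enthalpy), 65.3 (free energy, harmonic, 1 atm), 65.1 (free energy, low modes after Grimme, 1 M).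
B: Now the ring of the second reaction.
A: What goes in is `NC(=O)[C@@H:1]1[NH:10][CH2:2]1`. The molecule holds a three-membered ring made of two carbon atoms and one nitrogen atom. The ring atoms are C1, C2 and N10. C1 bears H1 and a carboxamide group, C2 is a methylene group, and N10 bears one hydrogen.
B: List the bonds at H1 and at C1.
A: C1-H1 breaks and C2-H1 forms: H1 passes from one ring carbon to the other. C1-C2 breaks, and with it the ring opens. C1-N10 rises to a double bond.
B: Describe the groups around C1 in the product.
A: In `NC([O-])=[C:1]=[NH+:10][CH3:2]` C2 has become a methyl group on N10, with the former H1 among its three hydrogens. N10 still bears its own hydrogen, is drawn with a positive formal charge, and is joined by a double bond to C1. C1 has two neighbours, N10 and the former carbonyl carbon, with a drawn double bond to each. The former carbonyl oxygen is drawn with a single bond and a negative formal charge, and the amino group stays on its carbon.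
B: Then put the move of H1 from C1 to C2 on the same footing.
A: For the second reaction, in kcal/mol: 70.9 in electronic energy, 67.9 with zero-point energy, 68.0 as an enthalpy, 67.6 as a free energy (harmonic, 1 atm), 67.7 as a free energy (low modes after Grimme, 1 M). Moving the standard state from 1 atm to 1 M leaves both free-energy barriers as they are: in each reaction one species goes in and one saddle point comes out. Apart from the standard state, the last step moves the first reaction's barrier by -0.2 and the second's by +0.1 kcal/mol: the low modes' treatment after Grimme.
B: Compare the charged nitrogen and oxygen atoms of the two products.
A: Both reactants are drawn without formal charges, and both products carry one positive and one negative formal charge. In both products the positive charge sits on a nitrogen joined by a double bond to carbon. The negative charge sits on nitrogen in the first reaction's product and on oxygen in the second reaction's. In the first reaction one bond forms and one breaks, both between carbon and nitrogen; in the second reaction one bond forms and two break, and none of the three involves nitrogen. The first reaction starts from a chain and ends with a branched chain; the second reaction starts from a ring and ends with a chain. Both molecules bear an amino group drawn alike on both sides of the arrow. Read off the two drawings, in the second reaction a hydrogen is among the atoms whose bonds form or break, in the first reaction none is; both start from one molecule and end as one. Setting the nitrogen-to-nitrogen shift against the ring opening, the first reaction's barrier less the second's is -3.4 kcal/mol in electronic energy and -2.6 kcal/mol in free energy (low modes after Grimme, 1 M): the gap moves by no more than 1.0 kcal/mol.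
B: H1 changes its partner in the second reaction. The hydrogens of the methyl groups and of the amino group in the first reaction keep theirs.
A: Computed for the pair, zero-point energy shifts the second reaction's barrier by -3.0 and the first reaction's by -2.4 kcal/mol; 0.6 kcal/mol lies between the two steps, and the lower one is the second reaction's. Bonds to hydrogen can be counted off each reactant drawing, and above 2,500 cm-1 the first reaction has ten modes in the reactant and ten at the saddle point, the second six and five; in both the first count equals the number of bonds to hydrogen atoms. With C1-H1 breaking and C2-H1 forming, the modes above 2,500 cm-1 move the first reaction's barrier by -0.4 and the second's by -4.6 kcal/mol: the second reaction's part is the lower by 4.2 kcal/mol; all other modes together move the first's by -2.0 and the second's by +1.6 kcal/mol. In the calculation, the zero-point step is the lower where a hydrogen is among the atoms whose bonds form or break, as in 79 of 100 pairs of this kind. The modes above 2,500 cm-1 are the stretches of the bonds to hydrogen; in the second reaction the hydrogen whose bond breaks has no such stretch at the saddle point, and that stretch's zero-point energy comes off the barrier. For the carbon shift from N11 to N7, among the 5,257 reactions from one molecule with no hydrogen among the atoms whose bonds form or break the zero-point step has a median of -1.9 and its first and last tenth at -3.3 and -0.8 kcal/mol: the first reaction's, -2.4 kcal/mol, lies between these two tenths. Where H1 goes from C1 to C2, the second reaction's zero-point step, -3.0 kcal/mol, lies between the first and the last tenth of the 830 reactions from one molecule, where a hydrogen goes from carbon to carbon: median -3.7, first and last tenth -5.2 and -2.7 kcal/mol.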